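We begin with what sits on the reacting atoms in `C/[CH:8]=[CH:3]/CCC/[CH:4]=[CH:5]/[CH:7]=[CH:6]/Cl>>C[C@@H:8]1[C@H:3]2CCC[C@@H:4]2[CH:5]=[CH:7][C@@H:6]1Cl`. C6 carries a chlorine, C8 carries a methyl group, and a chain of three methylene carbons links C3 to C4. On the left, C4-C5 and C7-C6 are the two double bonds of a conjugated unit, and C3-C8 is a double bond of its own. On the right, the product holds a six-membered ring fused to a five-membered ring. Reading across, C4-C3 forms and C6-C8 forms. C5-C7 rises to a double bond, C4-C5 drops to a single bond, C7-C6 drops to a single bond, and C3-C8 drops to a single bond.

As drawn, from left to right, this step is an intramolecular Diels-Alder reaction.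

The forecaster reasoned that the methyl group and the chain would donate only weakly. It reasoned that the chlorine at the end of the diene should lower the orbital energies slightly. The forecaster concluded that the cycloaddition would be roughly neutral, with a barrier in the range of unactivated concerted steps. It thought that the tether should add a cost in electronic energy on closing the five-membered ring. It argued that a trans fusion would stretch the chain somewhat. The forecaster concluded that the barrier should lie a little above the parent intermolecular value. The forecaster expected the step to run downhill as pi bonds give way to new single bonds. It reasoned that the new five-membered ring and the lost conjugation of the diene should offset part of that gain. It judged that the trans fusion should add no large penalty.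

Now we turn to the energies: energies are given in electronic energy at ωB97M-V/def2-TZVP//B3LYP-D3(BJ)/def2-SVP in the gas phase and a barrier is counted from the reactant at its lowest located minimum, unless something else is named. For this saddle point the calculation gives a 29.3 kcal/mol barrier in electronic energy above the reactant at its lowest located minimum at ωB97M-V/def2-TZVP//B3LYP-D3(BJ)/def2-SVP in the gas phase.

The blind forecast of 27.0 kcal/mol for the barrier in electronic energy above the reactant at its lowest located minimum at ωB97M-V/def2-TZVP//B3LYP-D3(BJ)/def2-SVP in the gas phase was 2.3 kcal/mol too low.

The minimum at the reactant end of the path is a starting point of its own, and counting from it we have a 26.3 kcal/mol barrier in electronic energy above the minimum at the reactant end of the path at ωB97M-V/def2-TZVP//B3LYP-D3(BJ)/def2-SVP in the gas phase.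

Next we keep the geometries and change the method. On the geometries optimised at B3LYP-D3(BJ)/def2-SVP, the saddle point's and those of the minima on both sides, the barrier in electronic energy above the reactant at its lowest located minimum in the gas phase comes to 24.3 kcal/mol at B3LYP-D3(BJ)/def2-SVP, 33.5 kcal/mol at B3LYP/6-31G(d), 24.9 kcal/mol at B3LYP-D3(BJ)/6-31G(d), 27.3 kcal/mol at M06-2X/6-311+G(d,p) and 29.3 kcal/mol at ωB97M-V/def2-TZVP. We take the neighbours of the geometry's own method one at a time. On the first, from B3LYP-D3(BJ)/def2-SVP to B3LYP/6-31G(d)//B3LYP-D3(BJ)/def2-SVP the barrier, counted from the reactant at its lowest located minimum, rises by 9.2 kcal/mol; both barriers are in electronic energy in the gas phase. Next on the board, from B3LYP-D3(BJ)/def2-SVP to B3LYP-D3(BJ)/6-31G(d)//B3LYP-D3(BJ)/def2-SVP the barrier, counted from the reactant at its lowest located minimum, moves by 0.6 kcal/mol: the two values count as about the same; both barriers are in electronic energy in the gas phase. And for the third, from B3LYP-D3(BJ)/def2-SVP to M06-2X/6-311+G(d,p)//B3LYP-D3(BJ)/def2-SVP the barrier, counted from the reactant at its lowest located minimum, rises by 3.0 kcal/mol; both barriers are in electronic energy in the gas phase.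

The continuum media come at the end of the list. Going from the gas phase to a conductor-like polarizable continuum model of acetonitrile at B3LYP-D3(BJ)/def2-SVP, in electronic energy, moves the barrier, counted from the reactant at its lowest located minimum, by 0.4 kcal/mol: the two values count as about the same; going from the gas phase to the SMD (solvation model based on density) continuum model of acetonitrile at B3LYP-D3(BJ)/def2-SVP, in electronic energy, moves the barrier, counted from the reactant at its lowest located minimum, by 0.6 kcal/mol: the two values count as about the same. Then we take the second solvent: going from the gas phase to a conductor-like polarizable continuum model of toluene at B3LYP-D3(BJ)/def2-SVP, in electronic energy, moves the barrier, counted from the reactant at its lowest located minimum, by 0.3 kcal/mol: the two values count as about the same; going from the gas phase to the SMD (solvation model based on density) continuum model of toluene at B3LYP-D3(BJ)/def2-SVP, in electronic energy, moves the barrier, counted from the reactant at its lowest located minimum, by 0.7 kcal/mol: the two values count as about the same.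

Where does the step lead? The path ends with a reaction energy of -32.7 kcal/mol in electronic energy between the minima at the two ends of the path at ωB97M-V/def2-TZVP//B3LYP-D3(BJ)/def2-SVP in the gas phase. The geometry's own method gives a reaction energy of -27.9 kcal/mol in electronic energy between the minima at the two ends of the path at B3LYP-D3(BJ)/def2-SVP in the gas phase. The step has a reaction energy of -35.8 kcal/mol in electronic energy between the reactant and the product, each at its lowest located minimum at ωB97M-V/def2-TZVP//B3LYP-D3(BJ)/def2-SVP in the gas phase.

The blind forecast of -36.0 kcal/mol for the reaction energy in electronic energy between the reactant and the product, each at its lowest located minimum at ωB97M-V/def2-TZVP//B3LYP-D3(BJ)/def2-SVP in the gas phase was 0.2 kcal/mol too low, which counts as a hit.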